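`N[C@H]1C[CH2:4][N:6]([C:7]([c:2]2cc3cc(-c4cc5ccccc5nc4O)[nH]c3c[cH:1]2)=[O:5])[CH2:3]1`

Start with C7-N6, the bond that moves in the molecule you see here: `N[C@H]1C[CH2:4][N:6]([C:7]([c:2]2cc3cc(-c4cc5ccccc5nc4O)[nH]c3c[cH:1]2)=[O:5])[CH2:3]1`. The motion is a turn about the carbon-nitrogen bond of a tertiary amide. Look at what it joins: C7 carries O5 and reaches C2 of an indole, and that indole bears a hydroxyquinoline at its far end. N6 sits in a saturated ring, flanked by C3 and C4, and an amino group hangs on the ring carbon bonded to C3. OrbMol v2 (a neural network potential) provided both energies and geometries. Before you see any figure, follow the blind forecast, made from the drawing alone.

The forecaster read the drawing as a benzamide of a pyrrolidine, whose partial double bond came from donation of the nitrogen lone pair into the carbonyl, and pictured a saddle with that donation broken, N6 pyramidal and its lone pair lying roughly in the carbonyl plane. A pyrrolidine nitrogen donated well and its compact ring carried little strain, which argued for a fairly high barrier. Against that, the forecaster reasoned, the aryl group competed for the carbonyl, and its ground-state twist from clashing with the ring carbon on its side eased at the saddle. The gas phase also gave the polar amide no extra stabilisation, which put the forecast under that of a simple aliphatic amide. The rotamers differed only in which methylene, C3 or C4, faced the oxygen, and the amino-bearing carbon seemed too remote to matter much, with poor geometry for a true hydrogen bond. That made them a near-degenerate pair in the forecaster's view, with the end slightly higher. At the saddle, the lost donation was expected to stretch C7-N6 noticeably.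

Now turn to the calculation. The zero is the starting form, with gas-phase electronic energy. The molecule faces a 12.9 kcal/mol barrier. The barrier is that of one starting conformer. The guess for the barrier, 14.5 kcal/mol, came out 1.6 kcal/mol too high. Where does the rotation end? Counted from the start, the final form is 1.1 kcal/mol higher. The finish sits behind a return barrier of 11.8 kcal/mol. For the end minus the start the forecast stood at 0.3 kcal/mol, 0.8 kcal/mol too low. The potential imitates ωB97M-V in def2-TZVPD.

Which atoms trade places? At the outset C4 stands on the side of O5, and at the finish C3 does. At the outset the dihedral angle O5-C7-N6-C4 is about -5°, at the top 61°, at the finish about 155°, and the dihedral angle O5-C7-N6-C3 passes from about -160° through -61° at the top to about 5°. And midway? At the top both groups on N6 lean toward O5, one on each face of the carbonyl plane.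

What does the axis do? C7-N6 moves from 1.36 Å through 1.44 Å at the top to 1.37 Å. For the axis at the transition state the guess, 1.44 Å, equals what was computed. What about the nitrogen? The total of the bond angles around N6 is 356° at the outset, about 335° at the top and 355° at the finish. And the carbonyl? At the outset C7-O5 is 1.22 Å, at the top 1.21 Å, at the finish 1.22 Å. Now glance at the aryl side. C7-C2 turns as well on the way: at the outset the twist about C7-C2 (zero when flat) is about 40°, at the top about 0°, at the finish about 50°. Keep one last limit in view. Only one of the two paths over the top was calculated.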